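Start with the drawing, `C/[N:1]=[N+:5](\C)[N-:6]c1ccccc1Cl.Cl[C:2]#[CH:8]>>C[N:1]1[N:5](C)[N:6](c2ccccc2Cl)[CH:8]=[C:2]1Cl`, and read off what sits on the reacting atoms. You have three nitrogens in a row. N1 carries a methyl group. N5, the middle nitrogen, carries a second methyl group and the formal positive charge. N6 carries the formal negative charge and a benzene ring, and that ring has a chlorine on the carbon next to the one bonded to N6. Now the alkyne: C2 carries a chlorine, and C8 carries a hydrogen.

What has to change? Two bonds form, N1-C2 and N6-C8. N1-N5, drawn double on the left, drops to a single bond. C2-C8 is drawn triple on the left and double on the right. The product holds a ring of five atoms, with N1, N5, N6, C8 and C2 as its members.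

As drawn, from left to right, this step is a 1,3-dipolar cycloaddition of an azimine to an alkyne.

So how high is the barrier, and what does that number depend on? Where do you start the count? What happens to the number when you change the level? Settle the terms now: what follows is electronic energy at ωB97M-V/def2-TZVP on geometries from B3LYP-D3(BJ)/def2-SVP in the gas phase wherever nothing else is named, with each barrier counted from the separated molecules.

On those terms, the calculation finds a barrier of 21.6 kcal/mol in electronic energy above the separated molecules at ωB97M-V/def2-TZVP//B3LYP-D3(BJ)/def2-SVP in the gas phase. Is that the one number for this saddle point? The same saddle point also carries a barrier of 18.2 kcal/mol in electronic energy above the complex of the two partners at ωB97M-V/def2-TZVP//B3LYP-D3(BJ)/def2-SVP in the gas phase.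

And how far apart do the two starting points lie at the level of the geometries? Counted from the complex of the two partners the barrier in electronic energy at B3LYP-D3(BJ)/def2-SVP in the gas phase is 3.1 kcal/mol lower than counted from the separated molecules. One caution: in a basis of this size each partner borrows the other's basis functions once the two are close, which lowers the complex and the transition state by a few kcal/mol against the separated molecules (basis-set superposition).

Now keep the structures as they are and change the level alone. With the saddle point and the minima on both sides kept as optimised at B3LYP-D3(BJ)/def2-SVP, the barrier in electronic energy above the separated molecules in the gas phase comes to 17.9 kcal/mol at B3LYP-D3(BJ)/def2-SVP, 21.7 kcal/mol at B3LYP-D3(BJ)/def2-TZVP, 19.7 kcal/mol at M06-2X/6-31G(d), 22.6 kcal/mol at ωB97X-D/6-311+G(d,p) and 21.6 kcal/mol at ωB97M-V/def2-TZVP. What is each shift, taken one at a time? First, set against B3LYP-D3(BJ)/def2-SVP, B3LYP-D3(BJ)/def2-TZVP//B3LYP-D3(BJ)/def2-SVP raises the barrier, counted from the separated molecules, by 3.8 kcal/mol, both in electronic energy in the gas phase. Second, set against B3LYP-D3(BJ)/def2-SVP, M06-2X/6-31G(d)//B3LYP-D3(BJ)/def2-SVP raises the barrier, counted from the separated molecules, by 1.8 kcal/mol, both in electronic energy in the gas phase. Third, set against B3LYP-D3(BJ)/def2-SVP, ωB97X-D/6-311+G(d,p)//B3LYP-D3(BJ)/def2-SVP raises the barrier, counted from the separated molecules, by 4.7 kcal/mol, both in electronic energy in the gas phase.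

Where does the step lead, once the ring has closed? The step has a reaction energy in electronic energy between the minima at the two ends of the path at ωB97M-V/def2-TZVP//B3LYP-D3(BJ)/def2-SVP in the gas phase that comes to -59.4 kcal/mol. The path also shows a reaction energy in electronic energy between the minima at the two ends of the path at B3LYP-D3(BJ)/def2-SVP in the gas phase that comes to -57.4 kcal/mol.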